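How far along its path does the saddle point of the step `CC(C)(C)[CH:4]=[C:8]=O.ClC=[C:6]=[O:2]>>CC(C)(C)[C@@H:4]1[C:8](=O)[O:2]/[C:6]1=C/Cl` lie, how does that go with the reaction energy, and does this step go with its class?

Two bonds have to be made, C4-C6 and C8-O2, while C4-C8 drops to a single bond and C6-O2 drops to a single bond. The step drawn here, read from left to right, is a [2+2] cycloaddition of two ketenes to a 4-alkylidene beta-lactone (the diketene type).

The molecule `CC(C)(C)[CH:4]=[C:8]=O` is a ketene. C4 is its end carbon and carries a tert-butyl group and a hydrogen. C8 is its central carbon, doubly bonded to C4 on one side and to an unlabelled oxygen on the other. The molecule `ClC=[C:6]=[O:2]` is also a ketene. Its central carbon is C6, doubly bonded to O2 on one side and to an unlabelled carbon on the other, and that unlabelled carbon carries a chlorine and a hydrogen.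

The new bond C4-C6 joins the end carbon of the tert-butyl ketene to the central carbon of the chlorine-bearing ketene. The new bond C8-O2 joins the central carbon of the tert-butyl ketene to the oxygen of the chlorine-bearing ketene. The four labelled atoms are thus linked in a closed sequence, and every atom of both molecules stays in the product.

The product `CC(C)(C)[C@@H:4]1[C:8](=O)[O:2]/[C:6]1=C/Cl` holds a four-membered ring, running from C4 to C6, from C6 to O2, from O2 to C8 and from C8 back to C4. As drawn, the step breaks no bond outright: each of the two double bonds that change remains as a single bond in this ring. Two double bonds are left untouched. C8 keeps its double bond to the unlabelled oxygen, so it is a carbonyl carbon in the ring, with O2 as its ring neighbour. C6 keeps its double bond to the chlorine-bearing carbon, which now stands outside the ring.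

Of the groups at the reacting atoms, the tert-butyl group sits directly on C4, next to a hydrogen on the same atom, and C4 is drawn as a stereocentre in the product. The chlorine sits one atom away from C6, on the carbon attached to it. C8 and O2 carry no substituent beyond those already named.

Energies are electronic, at B3LYP-D3(BJ)/def2-SVP in the gas phase, counted from the complex of the two partners; how far a bond has come means the share made of its change in Wiberg bond order between the path's two ends. This step's barrier is 19.8 kcal/mol and its reaction energy -31.3 kcal/mol. The saddle point in numbers: C4-C6 1.85 Å (bond order 0.54) and C8-O2 2.36 Å (bond order 0.12). The 251 steps of its class, computed alike, have a median of 33% for how far the two forming bonds have come at the saddle point, and eight of ten lie between 26% and 44%; here it is 33% on the mean: this step lies inside that span. Cut in two at their median reaction energy, -30.8 kcal/mol, these steps part so: the more downhill half has its saddle points at a median of 28%, the other half at 39%: in this class the bonds have come less far at the saddle points of the more downhill steps; this step is of the more downhill half. From class to class: of the 87 classes computed alike, the third whose median reaction energies are the most downhill (-107.9 kcal/mol to -31.5 kcal/mol) has its classes' saddle points at a median of 27%, the middle third 39%, the third at the uphill end (-9.5 kcal/mol to +39.7 kcal/mol) 51%; this step's class, at -30.8 kcal/mol, is of the middle third; for related steps textbooks know this direction, the more downhill the earlier the saddle point, as the Hammond postulate. In 97 of every 100 steps of this step's class the bond that stands in C4-C6's place is further along at the saddle point than the one in C8-O2's, in 0 the other way round; in 3 the two are level or no call can be made; in this step C4-C6 is the further along.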